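`CS[C:9](=[S:7])[O:8][C@H:4](C(C)=O)[CH2:1]C(C)C>>CS[C:9]([SH:7])=[O:8].CC(=O)/[CH:4]=[CH:1]/C(C)C`

`CS[C:9](=[S:7])[O:8][C@@H:4](C(C)=O)[CH2:1]c1ccccc1>>CS[C:9]([SH:7])=[O:8].CC(=O)/[CH:4]=[CH:1]/c1ccccc1`

Taken from left to right as drawn, each of the two reactions is a Chugaev elimination.

Same in both reactions: one molecule stands on the left-hand side and two on the right-hand side. On the left, C4 carries an acetyl group and O8, and O8 is bonded to C9, which holds S7 as a thiocarbonyl sulfur and also a methylthio group. C1 is bonded to C4 and carries H1. On the right, one molecule is small and built on C9 with its methylthio group; the other is an unsaturated ketone that holds C1, C4 and the acetyl group. The bonds new on the right: H1-S7 forms, C1-C4 rises to a double bond, O8-C9 rises to a double bond, and C9-S7 drops to a single bond. Gone from the left: H1-C1 breaks and C4-O8 breaks. The one group that changes sits on C1, an atom whose bonds change: the isopropyl member has an isopropyl group there, the phenyl member a phenyl group. On the left-hand side it shares C1 with H1 and stands next to C4; on the right-hand side it stands on C1 at one end of the C1-C4 double bond, in the unsaturated ketone, and the small molecule holds no part of it.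

Right-hand side less left-hand side, taken between the separate, relaxed molecules of the two sides: that is either member's reaction energy; the reaction energies compared come from the single level B3LYP-D3(BJ)/def2-SVP, for the gas phase; structures are not part of the comparison: reactants and products are those of B3LYP-D3(BJ)/def2-SVP, and so are the harmonic frequencies; lower means further towards the negative; at 1.0 kcal/mol or less apart, two reaction energies are too close to call; free energy is meant at 298.15 K, with each molecule as an ideal gas at 1 atm; two product molecules have more free motion than the one reactant had, and only the free energy counts that gain of entropy.

Taken in electronic energy, the reaction energy is 12.3 kcal/mol in the isopropyl member's case and 9.0 kcal/mol in the phenyl member's: a difference of 3.3 kcal/mol, and the phenyl member lies lower.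

In free energy the isopropyl member shows a reaction energy of -5.4 kcal/mol, the phenyl member one of -8.2 kcal/mol: a difference of 2.8 kcal/mol, and the phenyl member lies lower.

On paper, the phenyl member's reaction forwards and the isopropyl member's backwards add up to an exchange, whose energy is the phenyl member's reaction energy less the isopropyl member's.

The isopropyl member's reaction energy shifts by -17.7 kcal/mol between electronic energy and free energy; the phenyl member's shifts by -17.2 kcal/mol; the difference was -3.3 kcal/mol and becomes -2.8 kcal/mol: a change of 0.5 kcal/mol.

For 124 counted pairs from 141 reactions of the class, the median sizes are 18.4 kcal/mol for the shift of a reaction energy and 0.6 kcal/mol for the change of a difference; in eight pairs out of ten the change stays at 1.0 kcal/mol or less; 96 pairs can be ranked in electronic energy, and in free energy the ranking is unchanged in 85, reversed in none and lost, as too close, in 11; the pairs counted for the class include this pair.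

For one more pair from the class, no correction is applied: the difference in electronic energy is taken over in free energy, and eight times out of ten that misses by 1.0 kcal/mol or less; the lower member stays the lower in 85 of 96 pairs that can be ranked; one reaction energy alone shifts by 18.4 kcal/mol in the median, at least double the 0.6 kcal/mol of a difference; the counts compare one setting with the other and give no verdict on the harmonic treatment.

This pair's own difference changes by 0.5 kcal/mol between the two settings, within the rule's 1.0 kcal/mol; the ranking is the same both times: the phenyl member lies lower in electronic energy and in free energy.

How often such an estimate holds was counted on some computed cases of the class; for further cases it may hold less often.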